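Let me start with what is drawn. In `CC(=O)[CH:3]=[N+:2]=[N-:6]`, C3 carries one hydrogen and an acetyl group, and it is bonded to N2. N6 stands at the end of that chain. In `CCC(=O)[C:8](C)=[CH2:7]`, C7 is a bare methylene end, and C8 carries a methyl group and a propanoyl group. So each end of the chain meets one end of the alkene, and each of the carbons C3 and C8 brings a carbonyl group next to the reacting atoms. Now the whole step as drawn: `CC(=O)[CH:3]=[N+:2]=[N-:6].CCC(=O)[C:8](C)=[CH2:7]>>CCC(=O)[C@:8]1(C)[N:6]=[N:2][C@@H:3](C(C)=O)[CH2:7]1`. As drawn, from left to right, this step is a 1,3-dipolar cycloaddition of a diazo compound to an alkene. I count the changes. Two bonds form: C3-C7 and N6-C8. C3-N2 drops to a single bond. C7-C8 drops to a single bond. At the saddle point, the reacting atoms C3, N2, N6, C8 and C7 form a ring of five atoms.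

Now I fix the structures. The saddle point and the minima on both sides were optimised at B3LYP-D3(BJ)/def2-SVP. Every other level is a single point on those structures. Two things are open. How high is the barrier? And what does each other level give on the same structures?

The level is B3LYP-D3(BJ)/def2-SVP in the gas phase, the energies are given in electronic energy and a barrier is counted from the separated molecules, unless something else is named. For this step the calculation finds a barrier that comes to 11.4 kcal/mol in electronic energy above the separated molecules at B3LYP-D3(BJ)/def2-SVP in the gas phase. Across the whole step I have a -25.9 kcal/mol reaction energy in electronic energy between the separate, relaxed molecules of the two sides at B3LYP-D3(BJ)/def2-SVP in the gas phase.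

I stay with the same basis set and turn to the first of the other levels. What is the barrier now? I get a barrier that comes to 20.1 kcal/mol in electronic energy above the separated molecules at B3LYP/def2-SVP//B3LYP-D3(BJ)/def2-SVP in the gas phase. And the two sides? I note a -18.0 kcal/mol reaction energy in electronic energy between the separate, relaxed molecules of the two sides at B3LYP/def2-SVP//B3LYP-D3(BJ)/def2-SVP in the gas phase. At B3LYP-D3(BJ)/def2-SVP, in electronic energy, the D3(BJ) dispersion term lowers the barrier, counted from the separated molecules, by 8.7 kcal/mol.

Next comes a level with another basis set. This gives a barrier that comes to 10.3 kcal/mol in electronic energy above the separated molecules at B3LYP-D3(BJ)/6-31G(d)//B3LYP-D3(BJ)/def2-SVP in the gas phase. The step itself comes with a -28.6 kcal/mol reaction energy in electronic energy between the separate, relaxed molecules of the two sides at B3LYP-D3(BJ)/6-31G(d)//B3LYP-D3(BJ)/def2-SVP in the gas phase. From B3LYP-D3(BJ)/def2-SVP to B3LYP-D3(BJ)/6-31G(d)//B3LYP-D3(BJ)/def2-SVP the barrier, counted from the separated molecules, falls by 1.1 kcal/mol; both barriers are in electronic energy in the gas phase.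

On to another functional, with that same basis set. I write down a barrier that comes to 13.6 kcal/mol in electronic energy above the separated molecules at M06-2X/6-31G(d)//B3LYP-D3(BJ)/def2-SVP in the gas phase. Beside it goes a -34.0 kcal/mol reaction energy in electronic energy between the separate, relaxed molecules of the two sides at M06-2X/6-31G(d)//B3LYP-D3(BJ)/def2-SVP in the gas phase. From B3LYP-D3(BJ)/def2-SVP to M06-2X/6-31G(d)//B3LYP-D3(BJ)/def2-SVP the barrier, counted from the separated molecules, rises by 2.2 kcal/mol; both barriers are in electronic energy in the gas phase.

I keep that functional and change the basis set. Here I have a barrier that comes to 17.6 kcal/mol in electronic energy above the separated molecules at M06-2X/def2-TZVP//B3LYP-D3(BJ)/def2-SVP in the gas phase. Beside it stands a -26.1 kcal/mol reaction energy in electronic energy between the separate, relaxed molecules of the two sides at M06-2X/def2-TZVP//B3LYP-D3(BJ)/def2-SVP in the gas phase. From B3LYP-D3(BJ)/def2-SVP to M06-2X/def2-TZVP//B3LYP-D3(BJ)/def2-SVP the barrier, counted from the separated molecules, rises by 6.2 kcal/mol; both barriers are in electronic energy in the gas phase.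

One level remains. It yields a barrier that comes to 13.0 kcal/mol in electronic energy above the separated molecules at PBE0-D3(BJ)/def2-TZVP//B3LYP-D3(BJ)/def2-SVP in the gas phase. For the step as a whole I record a -29.6 kcal/mol reaction energy in electronic energy between the separate, relaxed molecules of the two sides at PBE0-D3(BJ)/def2-TZVP//B3LYP-D3(BJ)/def2-SVP in the gas phase. From B3LYP-D3(BJ)/def2-SVP to PBE0-D3(BJ)/def2-TZVP//B3LYP-D3(BJ)/def2-SVP the barrier, counted from the separated molecules, rises by 1.6 kcal/mol; both barriers are in electronic energy in the gas phase.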